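Notes to self on this step. What the forecaster had: the structures, the list of bonds that change, the level, the medium. What it lacked: any number from the calculation. So start where it started, with the drawing.

The step as drawn: `CO[C@@]1(C)C[C@H:1]2[N:8]=[N:9][C@@H:2]1[CH:3]=[N:4]2>>CO[C@@]1(C)C[CH:1]=[N:4][CH:3]=[CH:2]1.[N:9]#[N:8]`

The step drawn here, read from left to right, is a retro-Diels-Alder loss of dinitrogen from the bicyclic adduct of an azine and an alkene.

Read the labels slowly. C1 and C2 are the bridgeheads, and three two-atom bridges join them: N8 and N9, then N4 and C3, then a methylene and a quaternary carbon. N8 and N4 both sit on C1, along with the methylene. N9 and C3 both sit on C2, along with the quaternary carbon. That quaternary carbon carries the methoxy and methyl groups, and neither group is attached to a bond on the list. Going through the list: C2-N9 and N8-C1 break, and N9-N8 ends as the triple bond of dinitrogen. C2-C3 and C1-N4 each rise to a double bond, and N4-C3 drops to a single bond. The changing bonds all lie on one loop: C2, C3, N4, C1, N8, N9, and back to C2. A six-membered ring stays behind once the nitrogen pair has left.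

Now the forecast, in short. The forecaster expected a very large driving force, with dinitrogen leaving and a conjugated ring forming. It reasoned that the transition state should come early. The forecaster reasoned, mistakenly, that the lone pair of N4 could help push electrons into the forming C1-N4 double bond; that lone pair lies in the plane of the imine, roughly at right angles to the π system. It expected N8-C1 to lag slightly for that reason (a backwards inference, since such a push would help that bond break), and it expected C2-N9 to stretch a little more. It guessed a distance for each of the two bonds. The forecaster argued that six electrons could redistribute in one pericyclic motion. It concluded that this should make the step easy, and it guessed one figure for the barrier. That leaves three things to check: how long the two bonds get, where the crossing sits along the path, and how high it is.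

Geometry comes first in the calculation. The search along the path ends on a structure with a single imaginary frequency of 498i cm-1. The path runs in one stage. C2-N9 makes up 51% of the stretching of the two breaking bonds in the imaginary mode, and N8-C1 makes up 49% of the stretching of the two breaking bonds in the imaginary mode.

The two breaking bonds start out as C2-N9 measuring 1.51 Å at the reactant end of the path and N8-C1 measuring 1.51 Å. The stretched geometry has C2-N9 measuring 1.86 Å at the transition state; the forecast of 2.12 Å for C2-N9 was 0.26 Å too long. The other bond comes as N8-C1 measuring 1.79 Å; the forecast of 2.05 Å for N8-C1 was 0.26 Å too long. N8-C1 at the transition state, 1.79 Å, is shorter than C2-N9, 1.86 Å.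

Distances are one ruler, and a second one comes next. Charges are IAO charges and bond orders are Wiberg bond orders in the IAO basis, at B3LYP-D3(BJ)/def2-SVP. The two breaking bonds show C2-N9 with a bond order of 0.56 at the transition state and N8-C1 with a bond order of 0.59. The leaving unit has N9-N8 with a bond order of 2.34. Around the ring stand C2-C3 with a bond order of 1.25, C1-N4 with a bond order of 1.27 and N4-C3 with a bond order of 1.58. C2-N9 stands at 40% of its change in bond order, and N8-C1 stands at 37% of its change in bond order. On average the two breaking bonds stand at 39% of their change in bond order. At the transition state, C2-N9 and N8-C1 are about equally far along, and along the path C2-N9 and N8-C1 change together. As for where on the path this crossing sits, the blind forecast that the transition state would be early holds: the transition state is early.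

Charges are worth a line, each atom beside itself. The nitrogens open with N9 with a charge of -0.10 e at the reactant end of the path and N8 with a charge of -0.10 e. The same two atoms then show N9 with a charge of -0.05 e at the transition state and N8 with a charge of -0.06 e. The bridgehead carbons open with C2 with a charge of -0.11 e at the reactant end of the path and C1 with a charge of 0.05 e. Those two then show C2 with a charge of -0.14 e at the transition state and C1 with a charge of 0.05 e.

Energies remain. Unless something else is named, an energy here is an electronic energy at ωB97M-V/def2-TZVP on geometries from B3LYP-D3(BJ)/def2-SVP in the gas phase, and a barrier is counted from the minimum at the reactant end of the path. The whole step has a reaction energy in electronic energy between the minima at the two ends of the path at ωB97M-V/def2-TZVP//B3LYP-D3(BJ)/def2-SVP in the gas phase that comes to -36.2 kcal/mol. For the height of the crossing, the calculation gives a 10.6 kcal/mol barrier in electronic energy above the minimum at the reactant end of the path at ωB97M-V/def2-TZVP//B3LYP-D3(BJ)/def2-SVP in the gas phase. The blind forecast of 22.0 kcal/mol for the barrier in electronic energy above the minimum at the reactant end of the path at ωB97M-V/def2-TZVP//B3LYP-D3(BJ)/def2-SVP in the gas phase was 11.4 kcal/mol too high.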